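At the reactant end of the path stand two separate molecules, and the reaction as drawn joins them: `COC(=O)[C:5]#[N+:4][N-:3]C.CC(=O)[N:7]=[C:2]=[S:1]>>COC(=O)[c:5]1[n:4][n:3](C)/[c:2](=[N:7]/C(C)=O)[s:1]1`. As drawn, from left to right, this step is a 1,3-dipolar cycloaddition of a nitrile imine to an isothiocyanate.

In the nitrile imine, C5, N4 and N3 make up a chain of three atoms. C5 bears the ester group and is joined to N4 by a triple bond. N4 carries the formal positive charge and is joined to N3, which carries the formal negative charge and a methyl group. In the isothiocyanate, C2 stands between S1 and N7, with a double bond to each, and N7 carries the acetyl group. Reading across the arrow, two bonds form, C5-S1 and N3-C2. Each joins one end of the chain to the isothiocyanate: C5 to its sulfur atom, N3 to its central carbon atom. The product holds a five-membered ring. Its ring atoms are C5, N4, N3, C2 and S1. N7 stands outside the ring, double-bonded to C2 and still carrying the acetyl group. S1-C2 drops to a single bond, and C5-N4 drops from a triple to a double bond. The ester group stays on C5, and the methyl group stays on N3.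

What follows is electronic energy at B3LYP-D3(BJ)/def2-SVP in the gas phase, with each barrier counted from the complex of the two partners, wherever nothing else is named. The bond orders are of Wiberg's kind, in the IAO basis. The atom pairs to look at on the path are C5 with S1 and N3 with C2. Once 1% of the stretch of the path in which the bonds change lies behind, the electronic energy at B3LYP-D3(BJ)/def2-SVP in the gas phase has come to 13.4 kcal/mol above the complex of the two partners; C5-S1 measures 2.96 Å (bond order 0.05), N3-C2 measures 2.60 Å (0.07).

Where does the transition state lie? The transition state lies at 31% of the stretch of the path in which the bonds change.

How high does the transition state stand? The step has a barrier of 16.2 kcal/mol above the complex of the two partners, in electronic energy at B3LYP-D3(BJ)/def2-SVP in the gas phase. Beside it stands a barrier of 16.5 kcal/mol above the complex of the two partners, in electronic energy at ωB97M-V/def2-TZVP//B3LYP-D3(BJ)/def2-SVP in the gas phase.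

How far have the two forming bonds come at the transition state? The two forming bonds have made 18% of their change in bond order at the transition state, on average: by that measure (under 40% early, over 60% late) it is early; where it lies on the way, in per cent of the stretch, is another measure. The path runs in one stage.

The bonds to look at next are again C5-S1 and N3-C2. Once 75% of the stretch of the path in which the bonds change lies behind, the electronic energy at B3LYP-D3(BJ)/def2-SVP in the gas phase has come to 15.4 kcal/mol below the complex of the two partners; C5-S1 measures 2.24 Å (bond order 0.80), N3-C2 measures 1.49 Å (1.01). The path goes on beyond the point at 75% of that stretch: the energy there is still 44.2 kcal/mol above the minimum at the product end of the path. The calculation gives a -59.6 kcal/mol reaction energy between the minima at the two ends of the path, in electronic energy at B3LYP-D3(BJ)/def2-SVP in the gas phase. This step's reaction energy is better taken from ωB97M-V/def2-TZVP, which on the same geometries gives -69.9 kcal/mol.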